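`[BH3-:1][NH3+:7].COc1cccc(C[CH:5]=[O:9])c1`

As drawn, the aldehyde carbon C5 of `COc1cccc(C[CH:5]=[O:9])c1` carries one hydrogen, a double bond to O9 and a methylene group. That methylene group stands between C5 and a benzene ring. The ring is six-membered and bears a methoxy group meta to the methylene group. Neither the ring nor the methoxy group is attached directly to C5 or O9, and O9 carries no further substituent.

The other reactant, `[BH3-:1][NH3+:7]`, is ammonia borane. A single bond joins B1 to N7, boron carries a formal negative charge and nitrogen a formal positive charge, and each of the two atoms bears three hydrogens and no carbon group. H1 is one of the three hydrogens on B1, and H7 is one of the three on N7.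

The reaction as drawn moves these two hydrogens onto the carbonyl group in one step. H7-N7 breaks and H7-O9 forms, which carries H7 from nitrogen to oxygen. B1-H1 breaks and H1-C5 forms, which carries H1 from boron to carbon. C5-O9 drops to a single bond.

One product is `[BH2:1][NH2:7]`, an aminoborane in which B1 and N7 remain joined, each bearing two hydrogens and neither bearing a formal charge. The other product is the primary alcohol `COc1cccc(C[CH2:5][OH:9])c1`. In it, O9 is the oxygen of the hydroxyl group and C5 bears two hydrogens. The methylene group still joins C5 to the ring, and the methoxy group keeps its meta position on that ring.

As drawn, this reaction is a transfer of two hydrogens from an amine borane to a carbonyl group; a card of that class is counted over 43 such reactions that we have computed ourselves, each with a path that joins its two ends; all of them pair ammonia borane or an amine borane with an aliphatic aldehyde; the card was counted without this reaction, of which the same holds. The level is ωB97M-V/def2-TZVP//B3LYP-D3(BJ)/def2-SVP in the gas phase, the energies are electronic, and a barrier counts from the separated molecules. The card's barriers have a median of 2.9 kcal/mol, which is the card's estimate for this reaction; eight of ten lie between 0.8 kcal/mol and 5.4 kcal/mol. With each member left out in turn, the median of the others misses its barrier by 1.8 kcal/mol on the mean and comes within two kcal/mol for 65% of them. For this reaction the calculation gives a barrier of 1.5 kcal/mol. That lies inside the span of the card's middle eight tenths. At 1.4 kcal/mol too high, the estimate's miss is about as large as the card's mean error of 1.8 kcal/mol. At the saddle point, H7-O9: between 1.33 Å and 1.41 Å in eight of ten of the card's reactions, 1.38 Å in their median, which is the estimate, 1.38 Å in the calculation, 0.00 Å apart; H1-C5: between 1.36 Å and 1.42 Å in eight of ten of the card's reactions, 1.39 Å in their median, which is the estimate, 1.37 Å in the calculation, 0.02 Å apart; H7-N7: between 1.13 Å and 1.16 Å in eight of ten of the card's reactions, 1.14 Å in their median, which is the estimate, 1.15 Å in the calculation, 0.01 Å apart; B1-H1: between 1.35 Å and 1.38 Å in eight of ten of the card's reactions, 1.37 Å in their median, which is the estimate, 1.38 Å in the calculation, 0.01 Å apart. To within 0.03 Å the two forming bonds are equally long in the card's estimate and in the calculation alike. By how far its bonds have changed, this is an early transition state.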